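For the reaction `C/[CH:2]=[NH+:3]\[CH2-:9].N[CH2:7]O>>C[CH2:2][NH:3][CH2:9][CH:7](N)O`, which bonds change, and what correction does the barrier of the step take?

The class of this step gathers steps that start from two molecules, drawn from a public data set and recomputed at one level, in each of which, as here, a carbon-carbon bond forms, a carbon-hydrogen bond forms, a carbon-hydrogen bond breaks and a carbon-nitrogen double bond becomes a single bond. In the steps of one class the same bonds change and the same ones share an atom; the members have at most 10 non-hydrogen atoms.

In the first molecule, C2 carries a methyl group and one hydrogen and is double-bonded to N3. N3 carries one hydrogen and a formal positive charge, and its other neighbour is C9, a methylene end with a formal negative charge. The two charges stand on adjacent atoms of one neutral molecule. The partner is aminomethanol, in which C7 carries an amino group, a hydroxyl group and two hydrogens, one of them H7.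

The C7-C9 bond forms, joining the methylene end to the carbon of aminomethanol. The C7-H7 bond breaks and the C2-H7 bond forms in the same step, and C2-N3 drops to a single bond. The product is one uncharged open-chain molecule: C2 now bears the methyl group, two hydrogens and N3; N3 is an amine nitrogen with one hydrogen; C9 links N3 to C7; and C7 bears the amino group, the hydroxyl group, one hydrogen and C9.

Measured from the separated molecules, the two barriers share one level, B3LYP-D3(BJ)/def2-SVP in the gas phase, which also gave geometries and harmonic frequencies; in this class two molecules meet at the saddle point. No vibration is ever at rest; what all of them keep at absolute zero is the zero-point energy, and its change enters the barrier. A correction of -0.7 kcal/mol leads from this step's barrier of 31.7 kcal/mol in electronic energy to 31.0 kcal/mol with zero-point energy. 64 steps of the class are counted: their median correction is -0.9 kcal/mol, and four of five run from -1.6 kcal/mol to -0.2 kcal/mol; this step's correction lies inside that range. A margin of 0.7 kcal/mol around the electronic barrier less 0.9 kcal/mol took in at least four in five of these steps: keep it for a further step. Tried on this step: 31.7 kcal/mol with 0.9 kcal/mol taken off comes to 30.8 kcal/mol; the calculation gives 31.0 kcal/mol: 0.2 kcal/mol off, inside the margin.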